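The question: which bonds change in the step `COc1cccc([C@H:7]2[CH:6]=[CH:8][CH2:1][CH:10]=[CH:11]2)c1>>COc1cccc(-[c:7]2[cH:6][cH:8][cH:1][cH:10][cH:11]2)c1.[H][H]`, and how many molecules stand on each of its two sides? The bond H7-H1 has to be made, and the bonds H7-C7 and C1-H1 have to be broken. The step drawn here, read from left to right, is a loss of dihydrogen from a cyclohexa-1,4-diene to an arene. The reactant side holds one molecule: a six-membered carbon ring with two double bonds, bearing a phenyl ring with a methoxy group meta to the link between the two rings. C7 is the carbon of the diene ring that bears this methoxyphenyl group, and H7 is the one hydrogen on it. C1 lies opposite C7 in the same ring and is a methylene carbon, bearing H1 and a second hydrogen. The product side holds two molecules. One is dihydrogen, made of H7 from C7 and H1 from C1. The other is a biaryl, in which C7 bears the methoxyphenyl group and no hydrogen, and C1 bears one hydrogen. The former diene ring is an arene ring in this biaryl: C7-C6, C7-C11, C8-C1 and C1-C10, drawn single in the reactant, gain double-bond character, and C6-C8 and C10-C11, drawn double in the reactant, are arene ring bonds on this side. Both reaction energies are taken between the separate, relaxed molecules of the two sides, the reactant side's energy being taken off the product side's; in this class one molecule becomes two; geometries, harmonic frequencies and energies are all computed at B3LYP-D3(BJ)/def2-SVP in the gas phase; 298.15 K, every species an ideal gas at 1 atm. The electronic reaction energy of this step, -5.0 kcal/mol, becomes -18.4 kcal/mol in free energy: the correction amounts to -13.4 kcal/mol. -7.7 kcal/mol is the entropy term by itself: splitting one molecule into two trades vibration for translation and rotation; zero-point energy and thermal enthalpy make up the other -5.7 kcal/mol of the correction. Across all classes, over 8,144 computed steps in which one molecule becomes two (none larger than 24 non-hydrogen atoms), the median of the corrections is -15.1 kcal/mol and four in five fall between -17.1 kcal/mol and -13.3 kcal/mol; for a similar step of a class not counted here: take 15.1 kcal/mol off its electronic reaction energy; margin 2.0 kcal/mol. That margin comes from the steps counted, most of which lose a small molecule, and does not hold for every class: many steps that split a molecule take off about 18 kcal/mol. For the 117 steps counted in this class alone the correction has a median of -13.8 kcal/mol and spans -15.3 kcal/mol to -13.3 kcal/mol in four cases of five; this step lies inside that range. The finer rule puts the reaction energy in free energy of a further step of the class at its electronic reaction energy less 13.8 kcal/mol, margin 1.5 kcal/mol, as far as that range reaches from the median; neither margin says how accurate a reaction energy is at this level: each measures the spread of the correction. On this step, by the count of molecules alone, -5.0 kcal/mol less 15.1 kcal/mol gives -20.1 kcal/mol, 1.7 kcal/mol from the computed -18.4 kcal/mol: inside the count's margin of 2.0 kcal/mol. The class's rule yields -5.0 kcal/mol less 13.8 kcal/mol, that is -18.8 kcal/mol, and leaves 0.4 kcal/mol to the computed -18.4 kcal/mol: inside the class's margin of 1.5 kcal/mol; of the two the class's rule lands nearer.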